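`CC(C)[C:8](C)=[C:9]=O.CC[CH:7]=[O:3]`

Two new bonds are needed, C8-C7 and C9-O3. C8-C9 drops to a single bond, and C7-O3 drops to a single bond, all in the same step. In `CC(C)[C:8](C)=[C:9]=O`, C8 carries the methyl and the isopropyl group, and C9 carries the terminal oxygen. In `CC[CH:7]=[O:3]`, C7 carries the ethyl group and one hydrogen, and O3 is the carbonyl oxygen. In `CC[C@@H:7]1[C@:8](C)(C(C)C)[C:9](=O)[O:3]1`, the atoms C7, C8, C9 and O3 make a four-membered ring, and C9 bears a carbonyl oxygen outside that ring.

How high is the saddle point between these structures? The saddle point and the minima on both sides were optimised at B3LYP-D3(BJ)/def2-SVP, and every other level here is a single point on those geometries. What follows is electronic energy at B3LYP-D3(BJ)/def2-SVP in the gas phase wherever nothing else is named, with each barrier counted from the separated molecules. The step has a barrier in electronic energy above the separated molecules at B3LYP-D3(BJ)/def2-SVP in the gas phase that comes to 23.4 kcal/mol.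

What separates the two sides of the reaction? For the whole step the calculation finds a reaction energy of -33.0 kcal/mol in electronic energy between the separate, relaxed molecules of the two sides at B3LYP-D3(BJ)/def2-SVP in the gas phase.

Two questions remain open for each further level. What barrier does it give for this same saddle point, and what reaction energy does it give for these same minima?

Take M06-2X/6-311+G(d,p) next. Its single points yield a barrier in electronic energy above the separated molecules at M06-2X/6-311+G(d,p)//B3LYP-D3(BJ)/def2-SVP in the gas phase that comes to 28.5 kcal/mol. For the two sides they yield a reaction energy of -32.9 kcal/mol in electronic energy between the separate, relaxed molecules of the two sides at M06-2X/6-311+G(d,p)//B3LYP-D3(BJ)/def2-SVP in the gas phase. In electronic energy in the gas phase, the change from B3LYP-D3(BJ)/def2-SVP to M06-2X/6-311+G(d,p)//B3LYP-D3(BJ)/def2-SVP raises the barrier, counted from the separated molecules, by 5.1 kcal/mol.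

What comes of keeping that functional and taking another basis set? The step now has a barrier in electronic energy above the separated molecules at M06-2X/def2-TZVP//B3LYP-D3(BJ)/def2-SVP in the gas phase that comes to 28.9 kcal/mol. Between the two sides stands a reaction energy of -32.2 kcal/mol in electronic energy between the separate, relaxed molecules of the two sides at M06-2X/def2-TZVP//B3LYP-D3(BJ)/def2-SVP in the gas phase. In electronic energy in the gas phase, the change from B3LYP-D3(BJ)/def2-SVP to M06-2X/def2-TZVP//B3LYP-D3(BJ)/def2-SVP raises the barrier, counted from the separated molecules, by 5.5 kcal/mol.

The remaining level has another functional and the basis set of the optimisation. What does it give? The saddle point now stands at a barrier in electronic energy above the separated molecules at ωB97X-D/def2-SVP//B3LYP-D3(BJ)/def2-SVP in the gas phase that comes to 26.7 kcal/mol. The two sides are separated by a reaction energy of -39.2 kcal/mol in electronic energy between the separate, relaxed molecules of the two sides at ωB97X-D/def2-SVP//B3LYP-D3(BJ)/def2-SVP in the gas phase. In electronic energy in the gas phase, the change from B3LYP-D3(BJ)/def2-SVP to ωB97X-D/def2-SVP//B3LYP-D3(BJ)/def2-SVP raises the barrier, counted from the separated molecules, by 3.2 kcal/mol.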